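Question: for the rearrangement `CC(N)[C:4](C[CH:8]=[O:2])([OH:9])[CH2:5]O>>CC(N)[C:4](C[CH:8]([OH:2])[CH2:5]O)=[O:9]`, say from the structures which bonds change, then follow the path and give the position of the transition state and the height of the barrier.

Start with what the drawing shows. In the reactant `CC(N)[C:4]([OH:9])([CH2:5]O)C[CH:8]=[O:2]` the carbon C4 bears four groups: the hydroxyl group made of O9 and H9, the hydroxymethyl group whose carbon is C5, a carbon that carries a methyl and an amino group, and a methylene group. That methylene group links C4 to the aldehyde carbon C8, which is double-bonded to O2. In the product `CC(N)[C:4](=[O:9])C[CH:8]([OH:2])[CH2:5]O` the hydroxymethyl group stands on C8, and the former H9 stands on O2. Two bonds break and two bonds form. The bond C5-C4 breaks and the bond C8-C5 forms, which moves the hydroxymethyl carbon along the chain. The bond O9-H9 breaks and the bond O2-H9 forms, which moves the hydrogen from one oxygen to the other. Alongside, C4-O9 rises to a double bond and C8-O2 drops to a single bond, so a ketone appears at C4 and a secondary alcohol at C8. The six reacting atoms close a ring of six atoms at the transition state.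

What would one expect from the structures alone? The forecaster pictured a retro-aldol and an aldol merged into one motion (mistaken names, since C5 is not α to a carbonyl and simply shifts from C4 to C8), with the migrating carbon passing between its old and its new partner on long partial bonds. The forecaster reasoned that the hydrogen bridge between the two oxygens would keep charge separation small. It expected the carbon skeleton to move first, so that C5-C4 would stretch before O9-H9 lets go of its hydrogen. The saddle point should then lie about midway, and the whole change should run through that single saddle as one continuous stage. The forecaster judged a neutral carbon shift with no acid or base to help to be costly, and it guessed the barrier on those grounds.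

Now the path itself. Two conventions come first: unless something else is named, an energy here is an electronic energy at B3LYP-D3(BJ)/def2-SVP in the gas phase, and a barrier is counted from the minimum at the reactant end of the path, and by bond order is meant the Wiberg bond order in the IAO basis. At the reactant end of the stretch, look at the four bonds of the ring: 3% into the stretch of the path in which the bonds change, the electronic energy at B3LYP-D3(BJ)/def2-SVP in the gas phase stands at 24.7 kcal/mol above the minimum at the reactant end of the path; C8-C5 is 2.54 Å long (bond order 0.02), O2-H9 is 1.77 Å long (0.08), C5-C4 is 1.79 Å long (0.85), O9-H9 is 0.98 Å long (0.78). The next thing to locate is the top of the profile, and here the transition state comes at 55% of the stretch of the path in which the bonds change. Regarding its position: the blind forecast that the transition state would be central holds: judged by how far the bond changes have come, the transition state is central. Beyond the top, look at the same four bonds again, and at where the hydrogen now sits: 74% into the stretch of the path in which the bonds change, the electronic energy at B3LYP-D3(BJ)/def2-SVP in the gas phase stands at 39.9 kcal/mol above the minimum at the reactant end of the path; C8-C5 is 2.00 Å long (bond order 0.74), O2-H9 is 1.00 Å long (0.69), C5-C4 is 2.45 Å long (0.06), O9-H9 is 1.52 Å long (0.17).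

How do the two bonds to the hydrogen relate to each other? The calculation finds that along the path O9-H9 and O2-H9 change together. On the sequence of skeleton and hydrogen, the blind forecast that C5-C4 would change before O9-H9 along the path has the numbers leaning its way: they put C5-C4 ahead, though not by enough on every measure for a firm call. The forecast that the path would run in one stage holds: along the path the bonds change in one stage.

Last, the height. The profile tops out as a 59.6 kcal/mol barrier in electronic energy above the minimum at the reactant end of the path at B3LYP-D3(BJ)/def2-SVP in the gas phase. A single-point energy on the same geometries gives a 66.6 kcal/mol barrier in electronic energy above the minimum at the reactant end of the path at ωB97M-V/def2-TZVP//B3LYP-D3(BJ)/def2-SVP in the gas phase. As for the barrier, the blind forecast of 38.0 kcal/mol for the barrier in electronic energy above the minimum at the reactant end of the path at B3LYP-D3(BJ)/def2-SVP in the gas phase lies 21.6 kcal/mol under the calculated value.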